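The forecaster could see the two drawn molecules, the list of bonds that change, and the level and medium of the question; no energy, length or bond order lay before it. The reaction is `COC(=O)[C:8]#[N+:6][O-:1].c1cncc([CH:3]=[CH2:7])c1>>COC(=O)[C:8]1=[N:6][O:1][CH2:7][C@H:3]1c1cccnc1`. In naming the two sides, partner A is `COC(=O)[C:8]#[N+:6][O-:1]`, which bears O1, N6 and C8, and partner B is `[CH2:7]=[CH:3]c1cccnc1`, which bears C3 and C7. As drawn, partner A carries a methyl ester group on C8, and partner B carries a pyridyl ring on C3, while C7 is a methylene end. C8-C3 forms and O1-C7 forms, so a ring of five atoms closes, made of O1, N6, C8, C3 and C7.

The forecaster reasoned that the ester group would bring down the frontier orbitals of the nitrile oxide. It thought that the pyridyl ring would push up the occupied frontier orbital of the alkene. The leading interaction was expected to run from the occupied orbital of the alkene to the empty orbital of the nitrile oxide. The forecaster reasoned that C8 and C3 would bear the larger orbital coefficients (probably mistakenly in the case of C3, since an alkene of this kind has its larger coefficient on the methylene end, C7), and it expected a carbon-carbon contact shorter than the carbon-oxygen contact at the saddle point. On the energy, the forecaster argued that both substituents should keep the electronic barrier small for a cycloaddition of this kind, and that the cost of bringing two free molecules into one would come on top of it in free energy. An exergonic ring closure of this sort should, in the forecaster's view, pass through an early transition state with both new bonds still long.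

Now the calculation, beginning with the geometry. The saddle point has a single imaginary frequency of 386i cm-1, and the two new contacts stand at 2.20 Å for C8-C3 and 2.32 Å for O1-C7 at the transition state. At the far end of the path the calculation gives C8-C3 measuring 1.52 Å at the product end of the path and O1-C7 measuring 1.45 Å. For what comes next, charges are IAO charges and bond orders are Wiberg bond orders in the IAO basis, at B3LYP-D3(BJ)/def2-SVP. On the two new bonds, the two forming bonds have made 28% of their change in bond order on average at the transition state. The alkene bond appears as C3-C7 with a bond order of 1.61. On the course of the whole change, along the path the bonds change in one stage.

The orbital argument can be set beside the calculated frontier levels: the gap from the HOMO of partner A to the LUMO of partner B at B3LYP-D3(BJ)/def2-SVP, 6.2 eV, is larger than the gap from the HOMO of partner B to the LUMO of partner A at B3LYP-D3(BJ)/def2-SVP, 4.7 eV. On the flow of charge, partner A has taken up 0.06 e of charge at the transition state.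

The question of height needs a convention: barriers are counted from the separated molecules; unless something else is named they are given in free energy (low modes after Grimme, 1 atm), in the gas phase, at ωB97M-V/def2-TZVP//B3LYP-D3(BJ)/def2-SVP. The calculation gives a barrier of 25.2 kcal/mol in free energy (low modes after Grimme, 1 atm) above the separated molecules at ωB97M-V/def2-TZVP//B3LYP-D3(BJ)/def2-SVP in the gas phase. The ring closure itself comes with a reaction energy of -33.0 kcal/mol in free energy (low modes after Grimme, 1 atm) between the separate, relaxed molecules of the two sides at ωB97M-V/def2-TZVP//B3LYP-D3(BJ)/def2-SVP in the gas phase. The purely electronic part can be split between the two molecules: the electronic distortion energy of partner A at B3LYP-D3(BJ)/def2-SVP in the gas phase, 19.2 kcal/mol, is larger than that of partner B, 4.1 kcal/mol. Against this cost the calculation sets an electronic interaction energy of -17.2 kcal/mol between the two distorted partners at the transition state at B3LYP-D3(BJ)/def2-SVP in the gas phase.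

The verdicts can then be taken one at a time. On the height, the blind forecast of 22.0 kcal/mol for the barrier in free energy (low modes after Grimme, 1 atm) above the separated molecules at ωB97M-V/def2-TZVP//B3LYP-D3(BJ)/def2-SVP in the gas phase came out 3.2 kcal/mol too low. On the carbon-carbon contact, the blind forecast of 2.20 Å for C8-C3 at the transition state came out exactly right, which counts as a hit. On the carbon-oxygen contact, the forecast of 2.45 Å for O1-C7 came out 0.13 Å too long, which counts as a hit. On the place of the saddle point along the path, the blind forecast that the transition state would be early holds: the transition state is early.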